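The forecaster could see the two structures, which bonds change, the level and the medium; it could see no computed number. As drawn, the step is `C[C@:5](c1cccc(F)c1)([CH2:9][CH:7]=[CH2:4])[CH:1]=[CH2:6]>>C/[C:5](c1cccc(F)c1)=[CH:1]\[CH2:6][CH2:4][CH:7]=[CH2:9]`. The step drawn here, read from left to right, is a Cope rearrangement.

Start with the left-hand structure. C5 is a quaternary carbon. It carries a methyl group, a fluorinated phenyl ring, a vinyl group made of C1 and C6, and an allyl group that runs through C9 and C7 to C4. Going to the right-hand structure, C4-C6 is a new bond and C9-C5 is lost. C5-C1 rises to a double bond and C7-C9 rises to a double bond. C4-C7 drops to a single bond and C1-C6 drops to a single bond. The product thus has a double bond from C5 to C1, with the ring and the methyl group on C5, and a plain terminal alkene at the other end of the chain. The reacting atoms C5, C1, C6, C4, C7 and C9 form a ring of six atoms, and this path passes through a boat, with those atoms lying roughly as in the boat form of cyclohexane and not as in its chair form.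

The forecaster reasoned that a boat would cost extra energy over a chair. It reasoned that C1 and C7 would come close and that the forming and breaking bonds would be eclipsed. The forecaster expected the barrier to lie above that of a typical substituted chair. The forecaster argued that the aryl and methyl groups on C5 would stabilise radical character there as C9-C5 stretched. It concluded that the transition state should be dissociative in shape, with C9-C5 noticeably longer than C4-C6. The forecaster assumed that both bonds would have changed by roughly equal shares, so the transition state should stand central on the path.

Now for the energies: the level is ωB97M-V/def2-TZVP//B3LYP-D3(BJ)/def2-SVP in the gas phase, the energies are given in electronic energy and a barrier is counted from the minimum at the reactant end of the path, unless something else is named. How high is the climb? The calculation gives a barrier of 44.3 kcal/mol at ωB97M-V/def2-TZVP//B3LYP-D3(BJ)/def2-SVP in the gas phase, in electronic energy, above the minimum at the reactant end of the path. The blind forecast of 37.0 kcal/mol for the barrier in electronic energy above the minimum at the reactant end of the path at ωB97M-V/def2-TZVP//B3LYP-D3(BJ)/def2-SVP in the gas phase came out 7.3 kcal/mol too low. Across the whole step, the two ends of the path are separated by a -3.6 kcal/mol reaction energy at ωB97M-V/def2-TZVP//B3LYP-D3(BJ)/def2-SVP in the gas phase, in electronic energy, between the minima at the two ends of the path.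

Next come the two bonds that the drawing marks. The bond being broken starts with C9-C5 at 1.56 Å at the reactant end of the path, and the optimised structure at the top of the climb has C9-C5 at 2.32 Å at the transition state. The forecast of 2.35 Å for C9-C5 came out 0.03 Å too long, which counts as a hit. The new bond finishes with C4-C6 at 1.55 Å at the product end of the path, and the computed geometry at the top has C4-C6 at 2.37 Å at the transition state. The forecast of 2.15 Å for C4-C6 came out 0.22 Å too short. C4-C6 at the transition state, 2.37 Å, is longer than C9-C5, 2.32 Å. This structure carries a single imaginary frequency of 419i cm-1. Of the stretching of the two forming and breaking bonds in the imaginary mode, C4-C6 makes up 52%.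

What do the carbons at the ends of these bonds carry? The charges are IAO charges and the bond orders are of Wiberg's kind, in the IAO basis, at B3LYP-D3(BJ)/def2-SVP. One end of the new bond begins as C4 with a charge of -0.29 e at the reactant end of the path and stands as C4 with a charge of -0.27 e at the transition state. Its other end begins as C6 with a charge of -0.30 e at the reactant end of the path and stands as C6 with a charge of -0.27 e at the transition state. On the breaking bond, the allyl end begins as C9 with a charge of -0.23 e at the reactant end of the path and stands as C9 with a charge of -0.27 e at the transition state, and the quaternary end begins as C5 with a charge of 0.04 e at the reactant end of the path and stands as C5 with a charge of 0.02 e at the transition state.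

How far have the bonds come at the top? The two marked bonds show a bond order of 0.31 for C4-C6 and a bond order of 0.34 for C9-C5. Along the allyl part of the ring the calculation has a bond order of 1.47 for C7-C9 and a bond order of 1.51 for C4-C7. Along the vinyl part it has a bond order of 1.36 for C5-C1 and a bond order of 1.55 for C1-C6. C4-C6 has covered 31% of the way to its product bond order, and C9-C5 has covered 65% of the way to its product bond order. These shares lie further apart than the roughly equal ones that the forecaster assumed. The two forming and breaking bonds have made 48% of their change in bond order on average. The two marked bonds come to a synchronicity of 0.66 at the transition state. The path has a single stage. The blind forecast that the transition state would be central holds: the transition state is central.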